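How far along its path does the saddle point of this ketene and aldehyde step lie, and does it stand with the others of its class?

Start at the reactant end of the path, where both molecules are intact and no bond has started to change, and write the reaction down as drawn: `CC(C)[C:6](C)=[C:5]=O.COC(=O)[CH:4]=[O:8]>>COC(=O)[C@@H:4]1[C@:6](C)(C(C)C)[C:5](=O)[O:8]1`.

As drawn, from left to right, this step is a [2+2] cycloaddition of a ketene with a carbonyl compound to a beta-lactone.

Take the ketene first, `CC(C)[C:6](C)=[C:5]=O`. Its chain of three atoms runs from C6 through C5 to an unlabelled oxygen, with a double bond at each link. C6 carries two groups, a methyl group and an isopropyl group. C5 carries nothing beyond its two double bonds.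

The partner is `COC(=O)[CH:4]=[O:8]`. C4 is its aldehyde carbon: it bears one hydrogen, is double-bonded to O8, and is attached directly to the carbonyl carbon of a methyl ester group. The reacting carbonyl group of this molecule therefore stands right next to the ester carbonyl.

Now follow the atoms to the other end of the path, `COC(=O)[C@@H:4]1[C@:6](C)(C(C)C)[C:5](=O)[O:8]1`. Two bonds form. C6-C4 forms, joining the ketene carbon that holds the two groups to the aldehyde carbon. C5-O8 forms, joining the other ketene carbon to the aldehyde oxygen. The remaining two changes belong to double bonds that the reactants already have: C6-C5 drops to a single bond, and C4-O8 drops to a single bond. Every atom of both reactants ends up in the product.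

The product holds a four-membered ring. Going round it, one meets C4, C6, C5 and O8, and then C4 again. C6 now has four carbon neighbours: the methyl group, the isopropyl group, C5 and C4. C4 has its hydrogen, the ester group, C6 and O8. As drawn, both are stereocentres, and they stand next to each other in the ring. C5 keeps the ketene oxygen as the carbonyl group of the ring, beside the ring oxygen O8.

At B3LYP-D3(BJ)/def2-SVP in the gas phase: electronic energies, counted from the complex of the two partners; a bond's progress is the share made of its change in Wiberg bond order between the path's two ends. 27.8 kcal/mol is the barrier, -30.4 kcal/mol the reaction energy. At the saddle point C6-C4 measures 2.20 Å (bond order 0.35) and C5-O8 measures 1.99 Å (bond order 0.30). There the two forming bonds have come 31% of their way on the mean; in its class, 342 steps computed alike, the median is 34% and eight of ten lie between 29% and 41%: this step lies inside that span. These steps split at their median reaction energy, -30.7 kcal/mol: the more downhill half has its saddle points at a median of 32%, the other half at 36%: 4 points apart, the more downhill half the less far along, but step by step the tie is weak (a correlation of +0.33 between reaction energy and progress; under +0.50): in this class the two halves do not part clearly; this step is of the less downhill half. Its class beside two others computed alike, in the order of their median reaction energies; each gives that median and the median of how far the bonds have come at the saddle points: an intramolecular Diels-Alder reaction, 166 steps: -36.3 kcal/mol, 35%; this step's class, 342 steps: -30.7 kcal/mol, 34%; a [2+2] cycloreversion of a beta-lactam to an alkene and an isocyanate, 34 steps: +13.8 kcal/mol, 66%. A next step of this step's class has 7 points to allow for around the class's median: eight of ten or more of its steps keep within that.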